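What do the drawn structures show? In `CC(C)[C:1]([S:3][CH2:6][CH:2]=[CH2:4])=[CH2:8]` the sulfur S3 joins a three-atom piece to a two-atom piece. On one side stands the allyl chain C6, C2, C4. On the other side stands the vinyl pair C1 and C8. C1 also bears an isopropyl group, while the allyl carbons carry only hydrogens. To reach `CC(C)[C:1](=[S:3])[CH2:8][CH2:4][CH:2]=[CH2:6]`, C8-C4 forms and S3-C6 breaks. C1-S3 rises to a double bond and C6-C2 rises to a double bond. C8-C1 drops to a single bond and C2-C4 drops to a single bond. The reacting atoms form a ring of six atoms at the saddle point, in a chair shape.

How high would one expect the barrier to be? The forecaster reasoned that the sulfur version of this shift should be easier than the oxygen version. It reasoned that the carbon-sulfur single bond is long and weak and would stretch readily. The isopropyl group was expected to change the climb only through a small inductive effect.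

How much energy should the step give back? The forecaster argued that the new carbon-sulfur double bond would be a weak one, so the gain should be small. It thought that the isopropyl group would help by stabilising the thioketone.

Which convention applies to the energies? Throughout, energies are given in electronic energy at ωB97M-V/def2-TZVP//B3LYP-D3(BJ)/def2-SVP in the gas phase, unless something else is named, and a barrier is counted from the reactant at its lowest located minimum.

What does the saddle point cost? The calculation finds a 25.8 kcal/mol barrier in electronic energy above the reactant at its lowest located minimum at ωB97M-V/def2-TZVP//B3LYP-D3(BJ)/def2-SVP in the gas phase. On this climb, the blind forecast of 26.0 kcal/mol for the barrier in electronic energy above the reactant at its lowest located minimum at ωB97M-V/def2-TZVP//B3LYP-D3(BJ)/def2-SVP in the gas phase was 0.2 kcal/mol too high, which counts as a hit.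

And the two sides against each other? The result is a -4.4 kcal/mol reaction energy in electronic energy between the separate, relaxed molecules of the two sides at ωB97M-V/def2-TZVP//B3LYP-D3(BJ)/def2-SVP in the gas phase. The blind forecast of -4.0 kcal/mol for the reaction energy in electronic energy between the separate, relaxed molecules of the two sides at ωB97M-V/def2-TZVP//B3LYP-D3(BJ)/def2-SVP in the gas phase was 0.4 kcal/mol too high, which counts as a hit.

What does the kind of energy do to the number? With vibrations included, going from electronic energy to electronic energy with zero-point energy at B3LYP-D3(BJ)/def2-SVP in the gas phase moves the barrier, counted from the reactant at its lowest located minimum, by 0.0 kcal/mol, which counts as about the same. Going from electronic energy to enthalpy at B3LYP-D3(BJ)/def2-SVP in the gas phase moves the barrier, counted from the reactant at its lowest located minimum, by 0.7 kcal/mol, which counts as about the same. Then going from electronic energy to free energy (harmonic, 1 atm) at B3LYP-D3(BJ)/def2-SVP in the gas phase raises the barrier, counted from the reactant at its lowest located minimum, by 1.7 kcal/mol. The standard state of a free energy for dissolved species is a fixed reference concentration of one mole per litre, in place of a reference pressure. With the low modes treated separately and that reference chosen, the step has a 26.8 kcal/mol barrier in free energy (low modes after Grimme, 1 M) above the reactant at its lowest located minimum at ωB97M-V/def2-TZVP//B3LYP-D3(BJ)/def2-SVP in the gas phase.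

What do other levels give on the same geometries? Side by side, with the saddle point and the minima on both sides kept as optimised at B3LYP-D3(BJ)/def2-SVP, the barrier in electronic energy above the reactant at its lowest located minimum in the gas phase comes to 18.8 kcal/mol at B3LYP-D3(BJ)/def2-SVP, 17.3 kcal/mol at B3LYP-D3(BJ)/6-31G(d), 21.4 kcal/mol at M06-2X/6-31G(d), 25.9 kcal/mol at ωB97X-D/def2-TZVP and 25.8 kcal/mol at ωB97M-V/def2-TZVP. Against the level of the geometry, going from B3LYP-D3(BJ)/def2-SVP to ωB97X-D/def2-TZVP//B3LYP-D3(BJ)/def2-SVP, in electronic energy in the gas phase, raises the barrier, counted from the reactant at its lowest located minimum, by 7.0 kcal/mol.

What does a surrounding medium add? For the polar medium, going from the gas phase to the SMD (solvation model based on density) continuum model of acetonitrile at B3LYP-D3(BJ)/def2-SVP, in electronic energy, moves the barrier, counted from the reactant at its lowest located minimum, by 0.6 kcal/mol, which counts as about the same. For the other one, going from the gas phase to the SMD (solvation model based on density) continuum model of toluene at B3LYP-D3(BJ)/def2-SVP, in electronic energy, moves the barrier, counted from the reactant at its lowest located minimum, by 0.6 kcal/mol, which counts as about the same.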